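Which bonds change in `O=[C:9]1[CH2:5][C:2](C(F)F)=[C:4](Cl)[CH2:7][O:1]1>>O=[C:9]=[O:1].FC(F)[C:2](=[CH2:5])[C:4](Cl)=[CH2:7]`, and how high is the barrier?

Start with what the drawing gives you. The starting molecule is a six-membered ring that holds a cyclic ester. C9 is the carbonyl carbon: it carries the oxygen outside the ring, and it is bonded to the ring oxygen O1 on one side and to the methylene carbon C5 on the other. O1 is also bonded to a second methylene carbon, C7. Between these two methylene carbons stands the double bond that joins C2 and C4. C2 is the neighbour of C5 and bears the difluoromethyl group, and C4 is the neighbour of C7 and bears the chlorine. So each end of the double bond carries one substituent and one methylene carbon.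

Now look across the arrow. C5, C2, C4 and C7 form an open chain of four carbons, and C9 stands with its two oxygens as carbon dioxide. To get from one side to the other, C5-C9 breaks and C7-O1 breaks, so the ring comes open at two bonds, both of them at the ester group. C5-C2 rises to a double bond, and C4-C7 rises to a double bond. C2-C4 drops to a single bond. O1-C9 rises to a double bond. None of these changes touches the chlorine or the difluoromethyl group, which stay on C4 and C2, and C5 and C7 end up as the two methylene ends of the chain. All six changes belong to this one step, with one saddle point between the ring and the two products. What remains to ask is how high that saddle point stands.

Energies are electronic, at B3LYP-D3(BJ)/def2-SVP; the barrier is counted from the minimum at the reactant end of the path; each number in a solvent rests on single points at the gas-phase geometries and is set against the gas phase; 0.5 kcal/mol or less counts as about the same.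

The calculation gives this step a barrier of 46.0 kcal/mol in the gas phase.

In the conductor-like model acetonitrile lowers the barrier by 2.0 kcal/mol and toluene lowers it by 0.9 kcal/mol.

In SMD acetonitrile lowers the barrier by 1.8 kcal/mol and toluene lowers it by 0.4 kcal/mol: the second counts as about the same as in the gas phase.

For each solvent the two continuum models, the conductor-like one and SMD, give barriers within 0.5 kcal/mol of each other.

Charges are IAO charges.

The labelled atoms are the ring atoms C2, C4, C5, C7, C9 and O1 as drawn, and at them C5-C9 and C7-O1 break, C5-C2, C4-C7 and O1-C9 rise to double bonds, and C2-C4 drops to a single bond.

Signs aside, the labelled atoms bear 0.16 e more charge at the transition state than at the reactant end of the path.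

Of every 100 steps computed alike whose labelled atoms bear over 0.10 e more charge, signs aside, at the transition state, acetonitrile in the conductor-like model lowers the barrier in 64, leaves it about the same in 20 and raises it in 16: this step is one of the 64 with the lower barrier; in SMD acetonitrile lowers this step's barrier.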